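Note to self, the step in question: `C1CC([C:4]([CH:5]=[C:8]=[O:3])=[O:1])C1.FC(F)(F)[CH:2]=[O:9]>>FC(F)(F)[C@@H:2]1[O:1][C:4](C2CCC2)=[CH:5][C:8](=[O:3])[O:9]1`.

The forecaster reasoned that the chain running from O1 over C4 and C5 to C8 would act as one four-atom unit and take up the double bond between C2 and O9. The step drawn here, read from left to right, is a [4+2] cycloaddition of an alpha-oxoketene with a carbonyl compound to a 1,3-dioxin-4-one. Partner A is `[O:3]=[C:8]=[CH:5][C:4](=[O:1])C1CCC1`, which bears O1, O3, C4, C5 and C8, and partner B is `[O:9]=[CH:2]C(F)(F)F`, which bears C2 and O9.

Reading the drawing first. The product ring has six atoms. The new bonds are O1-C2 and C8-O9. C4-C5 rises to a double bond. O1-C4 drops to a single bond. C5-C8 drops to a single bond. C2-O9 drops to a single bond. C4 carries the cyclobutyl group, and C2 carries the trifluoromethyl group.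

Back to the forecast. The forecaster argued that the trifluoromethyl group should make C2 strongly electrophilic. It thought the same group would slightly dampen the donor ability of O9. The forecaster reasoned that O1 would be a nucleophilic oxygen and C8 a very electrophilic carbon. O1 attacking C2 should then be the best-matched pair. The forecaster thought the cyclobutyl group would raise the nucleophilicity of O1. It expected a shorter O1-C2 distance and a longer C8-O9 distance at the transition state. The forecaster pictured a nearly planar transition state, and it reasoned that this would keep the barrier low. The forecaster assumed a small electronic barrier and added a bimolecular entropy penalty to reach its free-energy figure. Both forming bonds should still be far from their final lengths at the saddle point, so the forecaster expected an early transition state.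

Now the calculation. For everything below, energies are given in free energy (low modes after Grimme, 1 atm) at ωB97M-V/def2-TZVP//B3LYP-D3(BJ)/def2-SVP in the gas phase, unless something else is named, and a barrier is counted from the separated molecules. The step as a whole comes with a -13.8 kcal/mol reaction energy in free energy (low modes after Grimme, 1 atm) between the separate, relaxed molecules of the two sides at ωB97M-V/def2-TZVP//B3LYP-D3(BJ)/def2-SVP in the gas phase. The saddle point between the two sides has a single imaginary frequency of 179i cm-1. Along the path the bonds change in one stage. Getting over that saddle point costs a barrier of 17.0 kcal/mol in free energy (low modes after Grimme, 1 atm) above the separated molecules at ωB97M-V/def2-TZVP//B3LYP-D3(BJ)/def2-SVP in the gas phase. The blind forecast of 13.0 kcal/mol for the barrier in free energy (low modes after Grimme, 1 atm) above the separated molecules at ωB97M-V/def2-TZVP//B3LYP-D3(BJ)/def2-SVP in the gas phase came out 4.0 kcal/mol too low.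

Next the geometry at the top of the climb. The optimised structure has an O1-C2 distance of 2.00 Å at the transition state. The forecast of 1.95 Å for O1-C2 came out 0.05 Å too short, which counts as a hit. The other forming bond comes with a C8-O9 distance of 2.14 Å. The forecast of 2.20 Å for C8-O9 came out 0.06 Å too long, which counts as a hit. For comparison, the closed ring has an O1-C2 distance of 1.41 Å at the product end of the path and a C8-O9 distance of 1.39 Å.

Now the frontier orbitals of the two partners. Partner A brings the HOMO of partner A at -7.0 eV at B3LYP-D3(BJ)/def2-SVP and the LUMO of partner A at -1.6 eV at B3LYP-D3(BJ)/def2-SVP. Partner B brings the HOMO of partner B at -8.3 eV at B3LYP-D3(BJ)/def2-SVP and the LUMO of partner B at -2.2 eV at B3LYP-D3(BJ)/def2-SVP. The gap from the HOMO of partner B to the LUMO of partner A at B3LYP-D3(BJ)/def2-SVP, 6.6 eV, is larger than the gap from the HOMO of partner A to the LUMO of partner B at B3LYP-D3(BJ)/def2-SVP, 4.8 eV.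

How much charge has moved at the saddle point? Charges are IAO charges and bond orders are Wiberg bond orders in the IAO basis, at B3LYP-D3(BJ)/def2-SVP. Partner A has given up 0.09 e of charge at the transition state, and partner B has taken up 0.09 e of charge at the transition state.

Then the bonds of the chain and of the carbonyl group. In the computed structure I note a bond order of 1.22 for C4-C5 at the transition state, a bond order of 1.57 for O1-C4 and a bond order of 1.45 for C5-C8. Beside these stand a bond order of 1.67 for C2-O9 and a bond order of 2.10 for O3-C8.

How far have the two new bonds come? The calculation has a bond order of 0.27 for O1-C2 and a bond order of 0.17 for C8-O9. O1-C2 has made 26% of its change in bond order, and C8-O9 has made 17% of its change in bond order. The two forming bonds have made 22% of their change in bond order on average, with a synchronicity of 0.80 at the transition state. The blind forecast that the transition state would be early holds: the transition state is early.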